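Look first at the two partners as drawn. The dipole is `C/[N+:9]([CH2-:5])=[CH:8]/C`. Its middle atom N9 carries a methyl group and stands between C5, a bare methylene end, and C8, which bears a methyl group of its own. Now the alkenes, `C[CH:1]=[CH2:3]` in the methyl member and `CC(=O)O[CH:1]=[CH2:3]` in the acetoxy member. What has been changed? One group, and it sits on C1, an atom that gains a bond in this reaction. C3, the other alkene carbon, carries just its hydrogens in both members.

The methyl member as drawn is `C/[N+:9]([CH2-:5])=[CH:8]/C.C[CH:1]=[CH2:3]>>C[N:9]1[CH2:5][C@H:1](C)[CH2:3][C@H:8]1C`. Two bonds form, C5-C1 and C8-C3. C3-C1 drops to a single bond. C8-N9 drops to a single bond. A ring of five atoms closes in the product.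

What would you look for from the structures alone? The forecaster reasoned that the dipole would be the electron-giving partner, so the barrier should depend on how well the alkene accepts electrons. The forecaster thought a methyl group on C1 would push up the empty orbital of the alkene. The forecaster judged that the acetoxy group would act mainly by inductive withdrawal, since its carbonyl should drain the lone pair of the attached oxygen. The forecaster pictured the carbonyl oxygen near the positive region at N9, a contact that the methyl member would lack. The forecaster expected the acetoxy member to have the lower barrier.

What follows is electronic energy at ωB97M-V/def2-TZVP on geometries from B3LYP-D3(BJ)/def2-SVP in the gas phase, with each barrier counted from the separated molecules, wherever nothing else is named. The blind forecast that the acetoxy member would have the lower barrier holds: the barrier in electronic energy above the separated molecules at ωB97M-V/def2-TZVP//B3LYP-D3(BJ)/def2-SVP in the gas phase for the acetoxy member, 0.8 kcal/mol, is lower than that for the methyl member, 3.4 kcal/mol. On the size of the gap, the blind forecast of 2.5 kcal/mol for the gap by which the acetoxy member would lie below the other, both barriers taken in electronic energy above the separated molecules at ωB97M-V/def2-TZVP//B3LYP-D3(BJ)/def2-SVP in the gas phase, came out 0.1 kcal/mol too small, which counts as a hit. Set side by side, the barrier in electronic energy above the separated molecules at ωB97M-V/def2-TZVP//B3LYP-D3(BJ)/def2-SVP in the gas phase of the acetoxy member lies 2.6 kcal/mol below that of the methyl member.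

Now go to the transition states. The changed group stands on C1. The bond to ask about next is C5-C1, with C8-C3 beside it. How long are they? C8-C3 at the transition state of the methyl member, 2.45 Å, and C5-C1, 2.46 Å, are about the same. Turning to the acetoxy member, C8-C3 at the transition state of the acetoxy member, 2.46 Å, and C5-C1, 2.44 Å, are about the same.

How far has each bond come? Bond orders are Wiberg bond orders in the IAO basis, at B3LYP-D3(BJ)/def2-SVP. At the transition state of the methyl member, C5-C1 and C8-C3 are about equally far along, and C5-C1 and C8-C3 are about equally far along at the transition state of the acetoxy member. Across the pair, the two members are about the same in the C8-C3 distance, the C5-C1 distance, the share of its change in bond order that C8-C3 has made and the share of its change in bond order that C5-C1 has made, all at the transition state. Where on the path do these saddle points stand? The transition state is early in both members.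

And where does the step end? The reaction energy in electronic energy between the separate, relaxed molecules of the two sides at ωB97M-V/def2-TZVP//B3LYP-D3(BJ)/def2-SVP in the gas phase for the methyl member, -71.1 kcal/mol, is higher than that for the acetoxy member, -73.6 kcal/mol.

Last, you can look at the same pair once again, where the barrier in electronic energy above the separated molecules at B3LYP-D3(BJ)/def2-SVP in the gas phase for the methyl member, 0.2 kcal/mol, is higher than that for the acetoxy member, -2.8 kcal/mol.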